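`C1CC[CH:9]([CH2:6][O:4][CH:7]=[O:8])C1>>[OH:8][CH:7]=[O:4].C1CC[C:9](=[CH2:6])C1`

`CC[C@@H:9](C)[CH2:6][O:4][CH:7]=[O:8]>>CC[C:9](C)=[CH2:6].[O:4]=[CH:7][OH:8]`

The two reactions drawn here belong to one class: read from left to right, each is an ester pyrolysis (syn elimination of an acid from a carboxylic or carbonic ester).

The single change between the two structures lies in the alkyl group on O4 of a formate ester: a cyclopentylmethyl group in the cyclopentylmethyl member, a 2-methylbutyl group in the 2-methylbutyl member. In both, O4 carries the methylene carbon C6, and C6 is joined to C9, which bears H9. The formyl carbon C7 is bonded to O4 and doubly bonded to O8. In both reactions the H9-O8 bond forms, while the H9-C9 and C6-O4 bonds break. C9-C6 rises to a double bond, O4-C7 rises to a double bond, and C7-O8 drops to a single bond. The atoms H9, O8, C7, O4, C6 and C9 form a ring of six atoms at the transition state. The difference sits on C9, an atom whose bond to H9 breaks: in the cyclopentylmethyl member C9 belongs to a five-membered carbocycle, and in the 2-methylbutyl member it carries a methyl and an ethyl group. Both reactions give formic acid. The second product is methylenecyclopentane from the cyclopentylmethyl member and, from the 2-methylbutyl member, the open-chain alkene with a methyl and an ethyl group on C9 and a methylene end at C6.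

The barriers are told in electronic energy, in the gas phase; the two barriers have one kind of zero: the reactant at its lowest located minimum; a gap is called only where it is larger than 1.0 kcal/mol; each structure is the one optimised at B3LYP-D3(BJ)/def2-SVP, whatever the level of its energy.

The cyclopentylmethyl member comes to a barrier of 48.7 kcal/mol at B3LYP-D3(BJ)/def2-SVP, the 2-methylbutyl member to one of 49.8 kcal/mol: the two lie 1.1 kcal/mol apart, and the cyclopentylmethyl member has the lower barrier.

The cyclopentylmethyl member's barrier stands at 47.9 kcal/mol and the 2-methylbutyl member's at 48.9 kcal/mol at B3LYP-D3(BJ)/def2-TZVP; with 1.0 kcal/mol between the two, the barriers are too close to call.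

The change from B3LYP-D3(BJ)/def2-SVP to B3LYP-D3(BJ)/def2-TZVP moves the cyclopentylmethyl member's barrier by -0.8 kcal/mol and the 2-methylbutyl member's by -0.9 kcal/mol; the gap between the two, counted as the 2-methylbutyl member's barrier less the cyclopentylmethyl member's, changes from +1.1 kcal/mol to +1.0 kcal/mol, by 0.1 kcal/mol.

For the 157 pairs counted in this class, which 169 reactions make up, a gap moves by 0.5 kcal/mol in the median where a barrier moves by 1.2 kcal/mol (sizes alone), and by 1.2 kcal/mol or less in eight pairs of ten; of the 105 pairs whose gap is called at B3LYP-D3(BJ)/def2-SVP, the order is kept at B3LYP-D3(BJ)/def2-TZVP by 94, turned round by none and too close to call for 11; this pair is one of those counted.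

If a further pair of this class is in question, the gap at B3LYP-D3(BJ)/def2-SVP carries over to B3LYP-D3(BJ)/def2-TZVP as it is, within 1.2 kcal/mol in eight cases of ten; a barrier by itself moves by 1.2 kcal/mol in the median, at least twice as far as a gap (0.5 kcal/mol); these numbers are on the change of level alone, not on how true either level is.

Worked on this pair: a move of 0.1 kcal/mol, within the 1.2 kcal/mol that eight of ten keep; the pair's order, called at B3LYP-D3(BJ)/def2-SVP, comes too close to call at B3LYP-D3(BJ)/def2-TZVP.

How often such an estimate holds was counted on some computed cases of the class; for further cases it may hold less often.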